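Two bonds have to be made in `[CH:6]#[N+:8][O-:7].COC[C:9](C(C)(C)C)=[S:5]>>COC[C@:9]1(C(C)(C)C)[O:7][N:8]=[CH:6][S:5]1`: C6-S5 and O7-C9. On the same board S5-C9 drops to a single bond, and C6-N8 is drawn triple on the left and double on the right. As drawn, from left to right, this step is a 1,3-dipolar cycloaddition of a nitrile oxide to a thiocarbonyl group. Let us name the players: partner A is `[CH:6]#[N+:8][O-:7]`, which bears C6, O7 and N8, and partner B is `COC[C:9](=[S:5])C(C)(C)C`, which bears S5 and C9. C9 carries a methoxymethyl group and a tert-butyl group, C6 carries a hydrogen and nothing else, and the product ring has five members: C9, O7, N8, C6 and S5. That leaves us with open questions. How long are the two new contacts at the saddle point? How far has each come there? Which partner gives electrons, and what does it cost to bend each one into shape?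

Let us start with the geometry. The optimised saddle point has 2.45 Å for C6-S5 and 2.40 Å for O7-C9 at the transition state. We set these beside the ring at the other end, with C6-S5 at 1.76 Å at the product end of the path and O7-C9 at 1.45 Å. Lengths are one measure, and we also want a count of the electrons in each bond: by bond order is meant the Wiberg bond order in the IAO basis, by charge the IAO charge, at B3LYP-D3(BJ)/def2-SVP. Now we can ask how far the new bonds have come. The bond order of O7-C9 at the transition state, 0.19, is smaller than that of C6-S5, 0.28. Turning to the two bonds drawn as multiple, the saddle point carries a C6-N8 bond order of 2.21 at the transition state and an S5-C9 bond order of 1.60. Where does all this place the saddle point between the two ends? The two forming bonds have made 23% of their change in bond order on average, and the transition state is early. The path runs in one stage.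

Before we write any energies on the board, we fix the convention: unless something else is named, barriers are counted from the complex of the two partners and given in electronic energy, in the gas phase, at B3LYP-D3(BJ)/def2-TZVP//B3LYP-D3(BJ)/def2-SVP. Now for the electrons, and we begin with the frontier orbitals. The gap from the HOMO of partner B to the LUMO of partner A at B3LYP-D3(BJ)/def2-SVP, 6.2 eV, is larger than the gap from the HOMO of partner A to the LUMO of partner B at B3LYP-D3(BJ)/def2-SVP, 5.4 eV. At the saddle point itself, the calculation places a net charge of 0.01 e on partner A at the transition state and a net charge of -0.01 e on partner B at the transition state. What does the bending cost each partner? The electronic distortion energy of partner B at B3LYP-D3(BJ)/def2-SVP in the gas phase, 2.3 kcal/mol, is smaller than that of partner A, 12.2 kcal/mol. Against this cost we write an electronic interaction energy of -15.1 kcal/mol between the two distorted partners at the transition state at B3LYP-D3(BJ)/def2-SVP in the gas phase.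

How high is the climb, then? The calculation gives a barrier of 7.1 kcal/mol at B3LYP-D3(BJ)/def2-TZVP//B3LYP-D3(BJ)/def2-SVP in the gas phase, in electronic energy, above the complex of the two partners. And where does the step end? The path closes with a reaction energy of -33.8 kcal/mol at B3LYP-D3(BJ)/def2-TZVP//B3LYP-D3(BJ)/def2-SVP in the gas phase, in electronic energy, between the minima at the two ends of the path.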